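In `C[CH:2]=[N+:8]=[N-:3].Fc1ccc([C:1](c2ccccc2)=[S:7])cc1>>C[C@H:2]1[N:8]=[N:3][C@@:1](c2ccccc2)(c2ccc(F)cc2)[S:7]1` the bonds to be made are C2-S7 and N3-C1. S7-C1 drops to a single bond, and so does C2-N8. The step drawn here, read from left to right, is a 1,3-dipolar cycloaddition of a diazo compound to a thiocarbonyl group. The other way round in which these two partners could join is not computed here, so this calculation says nothing on which way round is preferred. Partner A is `C[CH:2]=[N+:8]=[N-:3]`, which bears C2, N3 and N8, and partner B is `Fc1ccc([C:1](=[S:7])c2ccccc2)cc1`, which bears C1 and S7.

C2 carries a methyl group and a hydrogen and is bonded to N8, the middle atom of the chain, and N3 stands at its far end. C1 carries a phenyl ring and a fluorophenyl ring besides S7. The product holds a ring of five atoms: C2, N8, N3, C1 and S7. How long are the new contacts at the saddle point, how far have they come, which partner gives electrons, what does it cost to bend each partner, and how high is the barrier?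

The saddle point shows C2-S7 at 2.38 Å and N3-C1 at 2.34 Å at the transition state. At the other end of the path stand C2-S7 measuring 1.84 Å at the product end of the path and N3-C1 measuring 1.51 Å. Charges are IAO charges and bond orders are Wiberg bond orders in the IAO basis, at B3LYP-D3(BJ)/def2-SVP. In these terms the transition state carries C2-S7 with a bond order of 0.37 at the transition state and N3-C1 with a bond order of 0.26. Of the bonds already present in the partners, the same structure has S7-C1 with a bond order of 1.45 and N8-N3 with a bond order of 2.28. Where between reactant and product does this place the saddle point? The two forming bonds have made 33% of their change in bond order on average, and the transition state is early. Does an intermediate lie on the way? The path has a single stage.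

Which partner gives electrons? Of the two orbital pairings, the gap from the HOMO of partner B to the LUMO of partner A at B3LYP-D3(BJ)/def2-SVP, 4.7 eV, is larger than the gap from the HOMO of partner A to the LUMO of partner B at B3LYP-D3(BJ)/def2-SVP, 3.1 eV. On partner A, the reactant end has C2 with a charge of -0.22 e at the reactant end of the path, and the saddle point has C2 with a charge of -0.10 e at the transition state. On partner B, the reactant end has C1 with a charge of -0.04 e at the reactant end of the path, and the saddle point has C1 with a charge of -0.11 e at the transition state.

The cost of the shapes and the height of the climb remain. The level is ωB97M-V/def2-TZVP//B3LYP-D3(BJ)/def2-SVP in the gas phase and the energies are given in enthalpy, unless something else is named; a barrier is counted from the complex of the two partners. Bending the partners comes at a price: the electronic distortion energy of partner A at B3LYP-D3(BJ)/def2-SVP in the gas phase, 14.4 kcal/mol, is larger than that of partner B, 3.3 kcal/mol. Between them the calculation places an electronic interaction energy of -18.7 kcal/mol between the two distorted partners at the transition state at B3LYP-D3(BJ)/def2-SVP in the gas phase. For the climb itself there is a barrier in enthalpy above the complex of the two partners at ωB97M-V/def2-TZVP//B3LYP-D3(BJ)/def2-SVP in the gas phase that comes to 7.2 kcal/mol. Where does the step end? The path closes with a -26.2 kcal/mol reaction energy in enthalpy between the minima at the two ends of the path at ωB97M-V/def2-TZVP//B3LYP-D3(BJ)/def2-SVP in the gas phase.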